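What can be read off the drawing before any energy is asked for? In `COc1ccc([CH:9]=[N+:7]=[N-:5])cc1` the carbon C9 carries one hydrogen and the ring that bears the methoxy group at its far end, and C9 is joined through N7 to the terminal nitrogen N5. In `CS[CH:3]=[CH2:2]` the carbon C3 carries the methylthio group, while C2 is a bare methylene end. The product `COc1ccc([C@@H:9]2[N:7]=[N:5][CH2:2][C@H:3]2SC)cc1` shows what must happen: C9-C3 forms and N5-C2 forms, so a ring closes. At the saddle point the reacting atoms make a ring of five atoms.

How high should the climb be? The forecaster reasoned that both partners are rich in electrons and that their frontier orbitals would pair poorly. It reasoned that this mismatch should push the barrier above that of an addition to an alkene poor in electrons. The forecaster thought that sulfur would steady the character developing at C3 and would give back part of that cost. For the reaction energy, the forecaster argued that trading two pi bonds for two sigma bonds should release much energy. It expected the lost conjugation with the aryl ring to temper that release.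

Which convention applies to the energies has to be known next: what follows is electronic energy at ωB97M-V/def2-TZVP on geometries from B3LYP-D3(BJ)/def2-SVP in the gas phase wherever nothing else is named, with each barrier counted from the separated molecules. For this saddle point the calculation finds a barrier of 18.0 kcal/mol in electronic energy above the separated molecules at ωB97M-V/def2-TZVP//B3LYP-D3(BJ)/def2-SVP in the gas phase. The blind forecast of 16.0 kcal/mol for the barrier in electronic energy above the separated molecules at ωB97M-V/def2-TZVP//B3LYP-D3(BJ)/def2-SVP in the gas phase was 2.0 kcal/mol too low, which counts as a hit. Across the whole step the same treatment yields a -35.1 kcal/mol reaction energy in electronic energy between the separate, relaxed molecules of the two sides at ωB97M-V/def2-TZVP//B3LYP-D3(BJ)/def2-SVP in the gas phase. On that side of the ledger, the blind forecast of -41.0 kcal/mol for the reaction energy in electronic energy between the separate, relaxed molecules of the two sides at ωB97M-V/def2-TZVP//B3LYP-D3(BJ)/def2-SVP in the gas phase was 5.9 kcal/mol too low.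

What does the same saddle point give at other levels? With the geometries untouched, keeping the structures of the saddle point and of the minima on both sides as B3LYP-D3(BJ)/def2-SVP gave them, the barrier in electronic energy above the separated molecules in the gas phase is 14.1 kcal/mol at B3LYP-D3(BJ)/def2-SVP, 17.0 kcal/mol at M06-2X/6-311+G(d,p), 15.9 kcal/mol at M06-2X/6-31G(d), 15.5 kcal/mol at PBE0-D3(BJ)/def2-TZVP and 18.0 kcal/mol at ωB97M-V/def2-TZVP. Each can also be stated as a shift: set against B3LYP-D3(BJ)/def2-SVP, PBE0-D3(BJ)/def2-TZVP//B3LYP-D3(BJ)/def2-SVP raises the barrier, counted from the separated molecules, by 1.4 kcal/mol, both in electronic energy in the gas phase. Next, set against B3LYP-D3(BJ)/def2-SVP, M06-2X/6-31G(d)//B3LYP-D3(BJ)/def2-SVP raises the barrier, counted from the separated molecules, by 1.7 kcal/mol, both in electronic energy in the gas phase. Finally, set against B3LYP-D3(BJ)/def2-SVP, M06-2X/6-311+G(d,p)//B3LYP-D3(BJ)/def2-SVP raises the barrier, counted from the separated molecules, by 2.9 kcal/mol, both in electronic energy in the gas phase.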